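Take the reaction as drawn: `[CH2:4]=[C:8](NNC(=O)[C@@H]1[C@@H](c2ccccc2)C1)c1cccc(c1)NC(=O)[C@H]1[C@H](CCCC1)C(=O)O.[CH2:7][N:5](C)C>>C(NN[C:8]([CH2:4][CH2:7][N:5](C)C)c1cccc(c1)NC([C@H]1[C@H](CCCC1)C(O)=O)=O)([C@@H]1[C@H](C1)c1ccccc1)=O`. The forecaster thought first of C8. It reasoned that the unpaired electron arriving there would spread into the aryl ring and gain further help from the lone pair of the attached nitrogen.

The change drawn is an attack of a carbon radical on the methylene carbon of a vinyl arene.

The drawn structures settle what is new: C4-C7 forms, and in the product C8 bears the unpaired electron. They leave two things open. How high is the barrier, and how long is C4-C7 at the saddle?

On the barrier the forecaster argued in two directions. It thought the stabilisation of the incoming radical by its adjacent nitrogen would raise the barrier. It expected weak polar assistance, since the nitrogen donor on the alkene should keep it from being electron-poor. The meta amide on the ring was thought to offer only modest acceptor character. Benzylic stabilisation at C8 and the open methylene end should both lower the barrier. It also reasoned that dispersion contact with the large substrate would lower the electronic energy of the transition state. The forecaster judged that a purely electronic barrier should carry no entropy or zero-point penalty.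

On the new bond, the forecaster reasoned that a clearly exothermic step should have an early transition state. It expected C4-C7 to be slightly longer than for a simple alkyl radical, since the stabilised radical should be a little reluctant to commit, but this reasoning is mistaken: by Hammond's postulate, stabilising the attacking radical favours a later transition state with a shorter forming bond.

Those are arguments, and each needs a number. For what follows, counting starts at the isolated molecules, in gas-phase electronic energy. Behind both energies and geometries stands OrbMol v2, which is a neural network potential.

How high is the barrier, then? The calculation shows a barrier of 3.1 kcal/mol. The blind forecast of 6.0 kcal/mol for the barrier lies 2.9 kcal/mol over the calculated value. The path started from one starting conformer.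

What separates the two sides in energy? The step comes out with a -29.4 kcal/mol reaction energy, between the separate, relaxed molecules of the two sides.

Now the geometry, beginning with the bonds around the new one. C4-C8 is drawn double in the reactant and drops to a single bond in the product. Its three pictures show C4-C8 at 1.33 Å at the start of the path, a C4-C8 distance of 1.36 Å at the saddle point and a C4-C8 distance of 1.49 Å at the product end of the path. Next comes the bond from C7 to its nitrogen, with an N5-C7 distance of 1.38 Å in the path's first minimum, an N5-C7 distance of 1.38 Å in the transition state and an N5-C7 distance of 1.45 Å at the end of the path.

That leaves the new bond itself. The optimised structures show a C4-C7 distance of 1.54 Å at the product end of the path and a C4-C7 distance of 2.31 Å at the saddle point. The guess of 2.32 Å for C4-C7 is 0.01 Å longer than the calculated value. The potential imitates ωB97M-V with def2-TZVPD. To agree with DFT on steps of this kind, the energy of the separated reactants was raised by four tenths of a kcal/mol.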